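Look at the drawing, and ask what sits on the reacting atoms: `N/[N:4]=[C:9](\N)[O:8][CH2:7]O>>N[N:4]([C:9](N)=[O:8])[CH2:7]O`. Sorted by what happens to the bonds, this step stands with steps that start from one molecule, from two public data sets, recomputed alike, in which likewise a carbon-nitrogen bond forms, a carbon-oxygen bond breaks, a carbon-oxygen single bond becomes a double bond and a carbon-nitrogen double bond becomes a single bond. The class takes in which changing bonds share an atom and leaves out all else in a structure; in size the members go up to 9 non-hydrogen atoms.

What do you have on the left? You have an isourea. C9 carries an amino group, a double bond to N4 and a single bond to O8. N4 bears an amino group of its own, and that puts two nitrogens bonded to each other at this end of the molecule. O8 links C9 to C7. C7 is a methylene carbon with a hydroxyl group on it, and this hydroxymethyl group is the one that changes its place. Where does it go? It leaves the oxygen and lands on the nitrogen two atoms along the chain: C7-O8 breaks and C7-N4 forms in the same step. What happens at C9 in that step? C9-O8 rises to a double bond, and C9-N4 drops to a single bond. Which atoms take part at the saddle point? C7, O8, C9 and N4 form a ring of four atoms there. And what is new on the right? You now have a urea, with a carbonyl group at C9, and N4 bears the hydroxymethyl group beside its amino group.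

Geometries from B3LYP-D3(BJ)/def2-SVP; on them electronic energies in the gas phase, barriers from the minimum at the reactant end of the path. Between M06-2X/def2-TZVP and ωB97M-V/def2-TZVP this step's barrier moves by -3.5 kcal/mol: from 48.2 kcal/mol to 44.7 kcal/mol. Eight of ten of the 50 steps of its class computed alike show a move between -4.6 kcal/mol and -2.2 kcal/mol, with a median of -2.9 kcal/mol: this step lies inside that span. What carries over to a next step computed alike is the barrier at M06-2X/def2-TZVP plus the class's median, with an allowance of 1.7 kcal/mol, as an estimate of the barrier at ωB97M-V/def2-TZVP: the sum lay that near in eight of ten or more of the steps counted. For this step the sum of 48.2 kcal/mol and the median is 45.3 kcal/mol; the barrier at ωB97M-V/def2-TZVP is 44.7 kcal/mol, 0.6 kcal/mol away, within the allowance; without the median the distance is 3.5 kcal/mol. This step is itself among the 50 steps counted.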